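In `CC1(C)C[C@H:5]2[CH:7]=[N:8][C@:9]1(C)[N:3]=[N:4]2>>CC1(C)C[CH:5]=[CH:7][N:8]=[C:9]1C.[N:4]#[N:3]`, the bonds to be broken are C9-N3 and N4-C5, and no pair of atoms unbonded on the left becomes bonded on the right. The step drawn here, read from left to right, is a retro-Diels-Alder loss of dinitrogen from the bicyclic adduct of an azine and an alkene. The reactant, `CC1(C)C[C@H:5]2[CH:7]=[N:8][C@:9]1(C)[N:3]=[N:4]2`, is a bicycle in which three bridges of two atoms each span two bridgehead carbons. These bridgeheads are C5, which carries one hydrogen, and C9, which carries a methyl group, and the drawing fixes the configuration at both. One bridge runs from C9 through N3 and N4 to C5, with a double bond between the two nitrogen atoms. A second runs from C5 through C7, which bears one hydrogen, to N8 and on to C9, with a double bond at C7-N8. The third consists of a methylene group on C5 and a carbon with two methyl groups on C9. The right side holds two molecules. One is dinitrogen, `[N:4]#[N:3]`, in which N3-N4 rises to a triple bond. The other, `C[C:9]1=[N:8][CH:7]=[CH:5]CC1(C)C`, is a single six-membered ring containing one nitrogen atom. In this ring C5-C7 rises to a double bond, C9-N8 rises to a double bond and C7-N8 drops to a single bond. Neither C5 nor C9 is a stereocentre on this side. All energies are electronic energies in the gas phase; each reaction energy is taken between the separate, relaxed molecules of the two sides; one set of geometries, optimised at B3LYP-D3(BJ)/def2-SVP, serves both levels. This step's reaction energy is -37.7 kcal/mol at B3LYP/def2-SVP and -31.9 kcal/mol at B3LYP-D3(BJ)/def2-SVP: the reaction energy shifts by +5.8 kcal/mol. Among the 538 steps counted for this class, the shift has its median at +5.4 kcal/mol; +4.8 kcal/mol to +5.9 kcal/mol holds eight of ten; this step, one of those counted, lies inside that span. On a further step of the class, add 5.4 kcal/mol to the value at B3LYP/def2-SVP, and the result estimates its reaction energy at B3LYP-D3(BJ)/def2-SVP; the margin is 0.6 kcal/mol, that span's farthest reach from its median; the margin tells how well the one level can stand in for the other in this class, not how accurate either is. This step by the rule: -37.7 kcal/mol plus 5.4 kcal/mol comes to -32.3 kcal/mol; at B3LYP-D3(BJ)/def2-SVP the calculation gives -31.9 kcal/mol; 0.4 kcal/mol apart, inside the margin.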